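Which bonds change when `[BH3-:1][NH3+:8].C[C:2](c1cccc(OC(F)(F)F)c1)=[O:9]>>[BH2:1][NH2:8].C[C@@H:2](c1cccc(OC(F)(F)F)c1)[OH:9]` runs, and how high is the barrier for this step?

Let us begin with the bonds: H1-C2 forms, H8-O9 forms, B1-H1 breaks and H8-N8 breaks. C2-O9 drops to a single bond as well.

Now take the structures one at a time and read them slowly. On the left stands a molecule with two heavy atoms, boron B1 joined to nitrogen N8. As drawn, B1 carries three hydrogens and a formal negative charge, and N8 carries three hydrogens and a formal positive charge. H1 is one of the hydrogens on B1, and H8 is one of the hydrogens on N8.

Beside that molecule stands a ketone. C2 is its carbonyl carbon, double-bonded to O9 and joined to a methyl group and to a benzene ring. The ring has six carbons and a trifluoromethoxy group in the meta position.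

Now follow each hydrogen across. H1 starts on B1 and ends on C2, and C2 then holds four different groups: the methyl group, the ring, the former H1 and O9. The product is a secondary alcohol, drawn as one enantiomer with C2 as its stereocentre. H8 starts on N8 and ends on O9, and O9 is then a hydroxyl oxygen.

What remains of the other molecule has two hydrogens on B1, two hydrogens on N8, and no formal charge on either atom. Each heavy atom of that molecule gives up one hydrogen, and the ketone takes up both in the same step. The methyl group, the ring and the trifluoromethoxy group stand unchanged on both sides of the arrow.

Energies are electronic, at B3LYP-D3(BJ)/def2-SVP; the barrier is counted from the complex of the two partners; each number in a solvent rests on single points at the gas-phase geometries and is set against the gas phase; 0.5 kcal/mol or less counts as about the same.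

The calculation gives a barrier of 15.0 kcal/mol in the gas phase.

B1 and N8 stay joined on both sides as drawn.

For acetonitrile, the conductor-like model raises the barrier by 3.9 kcal/mol; SMD raises it by 5.4 kcal/mol.

For toluene, the conductor-like model raises the barrier by 2.2 kcal/mol; SMD raises it by 2.7 kcal/mol.

O9 is the oxygen of the carbonyl group as drawn on the left.

In the conductor-like model the barrier comes out 1.7 kcal/mol higher in acetonitrile than in toluene.

The charges are IAO charges.

The named atoms are boron B1, nitrogen N8, carbon C2, oxygen O9 and the two hydrogens H1 and H8; at them H1-C2 forms, H8-O9 forms, B1-H1 breaks, H8-N8 breaks and C2-O9 drops to a single bond.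

Signs aside, the named atoms bear about as much charge at the transition state as at the reactant end of the path.

In every 100 steps computed alike whose named atoms bear about as much charge, signs aside, at the transition state, acetonitrile in the conductor-like model lowers the barrier in 46, raises it in 18 and leaves it about the same in 36: this step belongs to the 18 with the higher barrier; in SMD acetonitrile raises this step's barrier.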